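`C/[CH:1]=[N+:8](/C)[O-:7].CC(=O)[C:9](C)=[CH2:6]`

Notes on this step, for later. Reading the drawing: C1 carries a methyl group and one hydrogen and is doubly bonded to N8. N8 carries a methyl group of its own and O7, with a formal plus charge on N8 and a formal minus charge on O7. On the other partner, C6 is a bare methylene end, doubly bonded to C9. C9 has no hydrogen: it carries a methyl group and an acetyl group, so the acetyl group stands right on a reacting atom. The whole reaction as drawn is `C/[CH:1]=[N+:8](/C)[O-:7].CC(=O)[C:9](C)=[CH2:6]>>CC(=O)[C@@:9]1(C)[O:7][N:8](C)[C@@H:1](C)[CH2:6]1`.

The step drawn here, read from left to right, is a 1,3-dipolar cycloaddition of a nitrone to an alkene.

Compare the two sides. C1-C6 forms and O7-C9 forms, and the two partners are joined at both ends. C1-N8 drops to a single bond, and C6-C9 drops to a single bond. N8 and O7 stay bonded to each other, so the chain C1, N8, O7 closes through C9 and C6. The product holds a five-membered ring, and its formal charges are gone. In it, C9 bears O7, C6, the methyl group and the acetyl group, while C1 bears N8, C6, its methyl group and its hydrogen. The transition state followed here is exo, with the carbonyl of the acetyl group s-cis to the reacting C6-C9 double bond.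

Now the path. Here the level is B3LYP-D3(BJ)/def2-SVP in the gas phase, energies are told in electronic energy and a barrier is measured from the complex of the two partners, save where something else is named. Also, bond orders are Wiberg bond orders in the IAO basis.

Where does the transition state lie? The transition state comes at 45% of the stretch of the path in which the bonds change. In the calculation, the atoms to watch are C1 and C6, then O7 and C9: the point at 45% of the stretch of the path in which the bonds change has an electronic energy at B3LYP-D3(BJ)/def2-SVP in the gas phase of 16.3 kcal/mol above the complex of the two partners, with 2.07 Å for C1-C6 (bond order 0.47), 2.25 Å for O7-C9 (0.27).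

How high is the climb? The calculation gives a 16.3 kcal/mol barrier at B3LYP-D3(BJ)/def2-SVP in the gas phase, in electronic energy, above the complex of the two partners. Beside it stands a 20.7 kcal/mol barrier at ωB97M-V/def2-TZVP//B3LYP-D3(BJ)/def2-SVP in the gas phase, in electronic energy, above the complex of the two partners.

How far have the bond changes come at that saddle point? Judged by how far the bond changes have come at the transition state, 39% on average (under 40% early, over 60% late), the transition state is early; the per cent of the stretch says where it lies on the way, which is another measure.

Which of the two new bonds has come further there? At the transition state, C1-C6 is further along than O7-C9.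

And do the two bonds change together or one after the other? Along the path O7-C9 lags behind C1-C6. C1-C6 reaches half of its change at 46% of the stretch of the path in which the bonds change, while O7-C9 reaches half of its change at 64% of that stretch. The path runs in one stage.

Next, on the computed path, C1 and C6 once again, with O7 and C9: the point at 74% of the stretch of the path in which the bonds change has an electronic energy at B3LYP-D3(BJ)/def2-SVP in the gas phase of 4.0 kcal/mol above the complex of the two partners, with 1.64 Å for C1-C6 (bond order 0.88), 1.96 Å for O7-C9 (0.57).

From the point at 74% of that stretch the energy has 20.8 kcal/mol yet to fall to the minimum at the product end of the path. The step comes out with a reaction energy of -16.8 kcal/mol at B3LYP-D3(BJ)/def2-SVP in the gas phase, in electronic energy, between the minima at the two ends of the path.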